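The bonds to be made and broken in `C[C:5]#[N+:6][N-:4][C:3](c1ccccc1Cl)=[C:8](C)[CH3:1]>>C/[CH:5]=[N:6]/[N:4]=[C:3](/c1ccccc1Cl)[C:8](C)=[CH2:1]` are H1-C5, which forms, and H1-C1, which breaks. As drawn, from left to right, this step is a [1,6] shift of hydrogen from a methyl group, cis to the dipole on the far carbon of the vinyl group, to the nitrile carbon of an N-vinyl nitrile imine, giving an azine. This shift is one of two rival steps of this nitrile imine, and this calculation does not show it to beat the other, ring closure to a 4H-pyrazole.

C1 is a methyl carbon on C8, and C8 also carries a second methyl group. C8 is double-bonded to C3, which bears the chlorophenyl ring and N4. From N4 the chain runs through N6 to C5, the carbon that carries the remaining methyl group. H1 thus leaves one end of a chain of six atoms, C1, C8, C3, N4, N6 and C5, and arrives at the other. The drawings demand more than the move of H1: C1-C8 rises to a double bond, C8-C3 drops to a single bond, C3-N4 rises to a double bond, and N6-C5, triple in the reactant as drawn, drops to a double bond.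

How long are the two bonds to H1 at the saddle point? The optimised structure has lengths of 1.40 Å for H1-C5 and 1.32 Å for H1-C1 at the transition state, set against H1-C1 measuring 1.11 Å at the reactant end of the path and H1-C5 measuring 1.10 Å at the product end of the path. How is the motion across this point shared between the two bonds? The saddle point has a single imaginary frequency of 1234i cm-1, and of the stretching of the two forming and breaking bonds in the imaginary mode, H1-C5 makes up 51%.

In what follows, the charges are IAO charges and the bond orders are of Wiberg's kind, in the IAO basis, at B3LYP-D3(BJ)/def2-SVP. How far has each bond come? H1-C1 has made 46% of its change in bond order at the transition state, and H1-C5 has made 44% of its change in bond order. At the transition state, H1-C1 and H1-C5 are about equally far along. The two forming and breaking bonds have made 45% of their change in bond order on average at the transition state, and the transition state is central. The pair has a synchronicity of 0.98 at the transition state, and along the path the bonds change in one stage.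

What has happened in the chain between the two ends? The transition state shows C1-C8 with a bond order of 1.28 at the transition state, C8-C3 with a bond order of 1.42 and C3-N4 with a bond order of 1.29. At the nitrogen end of the chain it has N6-N4 with a bond order of 1.37 and N6-C5 with a bond order of 1.97. Does the moving hydrogen change its charge on the way to the saddle point? The calculation assigns H1 with a charge of 0.13 e at the reactant end of the path and H1 with a charge of 0.12 e at the transition state.

How high is the climb to this point, and where does the step end? Unless the sentence names something else, read every energy as electronic energy at PBE0-D3(BJ)/def2-TZVP on geometries from B3LYP-D3(BJ)/def2-SVP in the gas phase and every barrier as measured from the reactant at its lowest located minimum. The calculation gives a barrier that comes to 23.8 kcal/mol in electronic energy above the reactant at its lowest located minimum at PBE0-D3(BJ)/def2-TZVP//B3LYP-D3(BJ)/def2-SVP in the gas phase. The end of the step, at the azine, carries a reaction energy that comes to -18.0 kcal/mol in electronic energy between the reactant and the product, each at its lowest located minimum at PBE0-D3(BJ)/def2-TZVP//B3LYP-D3(BJ)/def2-SVP in the gas phase. This step's reaction energy is better taken from ωB97M-V/def2-TZVP, which on the same geometries gives -25.3 kcal/mol.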